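Three bonds have to change in `CC(C)OC[C:9]#[CH:4].C[S:3][OH:8]>>CC(C)OC[C:9](=[CH2:4])[S@@:3](C)=[O:8]`: O8-H8 breaks, while C4-H8 and C9-S3 form. The partners are the terminal alkyne `CC(C)OC[C:9]#[CH:4]`, with C4 at the tip and C9 carrying the methylene group of the isopropyl ether arm, and the sulfur compound `C[S:3][OH:8]`, with a methyl group on S3 and the hydrogen H8 on O8. I read the drawing as one molecule adding across the alkyne: sulfur goes to one carbon, H8 goes to the other, and O8 stays on sulfur.

An alkyne has two carbons, and either one can take the sulfur. The second way through swaps them: `CC(C)OC[C:9]#[CH:4].C[S:3][OH:8]>>CC(C)OC/[CH:9]=[CH:4]/[S@@:3](C)=[O:8]`. Here C4-S3 and C9-H8 form, and O8-H8 breaks here too. The two products differ in that placement and nothing else in their connections. In `[CH2:4]=[C:9](COC(C)C)[S@@:3](C)=[O:8]` sulfur stands on C9 and C4 is a methylene end. In `CC(C)OC/[CH:9]=[CH:4]/[S@@:3](C)=[O:8]` sulfur stands on C4, and C9 carries the former H8 and the ether arm. Both keep a methyl group and an oxygen on sulfur, and both have C4-C9 and S3-O8 now drawn as double bonds.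

Anyone planning to make one of these isomers has a few plain questions. What does each transition state look like? How high is each barrier from the shared start? Which of the two placements does the calculation favour, and by how much? Where do the two saddle points differ?

For talk of how far a bond has come, the bond orders are of Wiberg's kind, in the IAO basis, at B3LYP-D3(BJ)/def2-SVP. Take sulfur heading for C9 and H8 heading for C4. The optimised saddle point has lengths of 1.53 Å for C4-H8 and 2.32 Å for C9-S3 and 1.11 Å for O8-H8 at the transition state of the sulfur at more substituted carbon path. Now swap the carbons, with sulfur heading for C4 and H8 heading for C9. This computed saddle point has lengths of 1.45 Å for C9-H8 and 2.31 Å for C4-S3 and 1.16 Å for O8-H8 at the transition state of the sulfur at less substituted carbon path.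

How high does each path go from the shared start? Unless something else is named, an energy here is an electronic energy at ωB97M-V/def2-TZVP on geometries from B3LYP-D3(BJ)/def2-SVP in the gas phase and a barrier is counted from the separated molecules. Setting the two paths side by side, going from the sulfur at less substituted carbon path to the sulfur at more substituted carbon path lowers the barrier in electronic energy above the separated molecules at ωB97M-V/def2-TZVP//B3LYP-D3(BJ)/def2-SVP in the gas phase by 4.5 kcal/mol, from 13.6 kcal/mol to 9.1 kcal/mol. On these figures, the sulfur at more substituted carbon path is favoured over the sulfur at less substituted carbon path, of the paths computed.

What differs at the two saddle points? O8-H8 breaks on both paths, and that gives one bond to lay side by side. O8-H8 at the transition state of the sulfur at less substituted carbon path, 1.16 Å, is longer than that bond at the transition state of the sulfur at more substituted carbon path, 1.11 Å. H8 has two partners at the saddle point, O8 and a carbon. How do those two bonds stand against one another on the path to C9? O8-H8 and C4-H8 are about equally far along at the transition state of the sulfur at more substituted carbon path. On the path to C4, O8-H8 serves as the yardstick for the two new bonds. C9-H8 and O8-H8 are about equally far along at the transition state of the sulfur at less substituted carbon path, and at the transition state of the sulfur at less substituted carbon path, C4-S3 is further along than O8-H8.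

Where do the saddle points stand on the way from the starting pair to the products? The transition state is early in both paths. For the overall shape of the bond changes, the two paths are about the same in the mean share of their change in bond order that the three forming and breaking bonds have made and the synchronicity, all at the transition state.

What of the two products themselves, once relaxed? The reaction energy in electronic energy between the separate, relaxed molecules of the two sides at ωB97M-V/def2-TZVP//B3LYP-D3(BJ)/def2-SVP in the gas phase on the sulfur at less substituted carbon path, -33.2 kcal/mol, and that on the sulfur at more substituted carbon path, -33.7 kcal/mol, are about the same. One comparison remains for the reader who wants to see the gap a second way: the barrier in electronic energy above the separated molecules at B3LYP-D3(BJ)/def2-SVP in the gas phase on the sulfur at less substituted carbon path, 7.5 kcal/mol, is higher than that on the sulfur at more substituted carbon path, 2.7 kcal/mol.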